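`N[O:13][CH3:3].C[C:10](C)=[NH:7]>>C[C:10](C)([NH:7][CH3:3])[O:13]N` is the first reaction, and `[H]/N=[CH:6]/[CH:8](C)[C:9](=[O:2])[NH2:1]>>C[CH:8]=[C:9]=[O:2].[H]/N=[CH:6]/[NH2:1]` is the second.

The first reaction starts from two small molecules. One is `N[O:13][CH3:3]`, methoxyamine: O13 carries the methyl carbon C3 on one side and an amino group on the other, and the amino nitrogen bears two hydrogens. The other is `C[C:10](C)=[NH:7]`, the imine of acetone: C10 carries two methyl groups and a double bond to N7, and N7 carries one hydrogen.

The second reaction starts from one molecule, `[H]/N=[CH:6]/[CH:8](C)[C:9](=[O:2])[NH2:1]`. Its carbon C8 bears a methyl group and a hydrogen, and it links two functional groups. On one side stands C6, the carbon of an imine group, with a hydrogen of its own and a double bond to an unlabelled nitrogen. On the other side stands C9, the carbon of a primary amide, double-bonded to O2 and single-bonded to the amino nitrogen N1. The molecule thus holds two nitrogens and one oxygen, all of them on the two ends of a chain of three carbons.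

Now the changes in the two molecules of the opening drawing, which amount to a methyl transfer joined to an addition. The methyl carbon C3 leaves O13, and C3-O13 breaks. C3-N7 forms, which puts the methyl group on the imine nitrogen. O13-C10 forms, which ties the oxygen to the imine carbon. C10-N7 drops to a single bond. That makes two bonds that form, one that breaks and one that changes its order. The reacting atoms C3, N7, C10 and O13 form a ring of four atoms at the transition state.

What comes out is one molecule, `C[C:10](C)([NH:7][CH3:3])[O:13]N`. C10 now has four single-bonded neighbours: two methyl carbons, N7 and O13. N7 bears the transferred methyl group and its hydrogen, and O13 still bears the amino group. The carbon-nitrogen double bond of the imine is absent here, and a carbon bearing both nitrogen and oxygen is new. From here on this reaction is the methyl transfer.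

The second reaction is a split of the amide, and from here on it is the amide split. C9-N1 breaks and C8-C6 breaks. N1-C6 forms, which hands the amino nitrogen over to the imine carbon. C8-C9 rises to a double bond. That makes one bond that forms and two that break. Four of the five labelled atoms form a ring at the transition state, and O2 stands outside it.

Two molecules come out. One is `C[CH:8]=[C:9]=[O:2]`, methylketene: C8 keeps its methyl group and its hydrogen and is double-bonded to C9, and C9 is double-bonded to O2. The other is `[H]/N=[CH:6]/[NH2:1]`, formamidine: C6 now carries its hydrogen, the imine nitrogen and the amino nitrogen N1. The amide group is absent at the end, and a ketene and an amidine are new.

Read side by side, the drawings share some features. Each holds an imine group at the start, and each passes through a ring of four atoms. In each, one atom changes partner: a methyl carbon goes from oxygen to nitrogen in the methyl transfer, and an amino nitrogen goes from one carbon to another in the amide split.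

They also part in many ways. The imine double bond is used up in the methyl transfer, and in the amide split the imine group is drawn intact on the right side. The oxygen sits between carbon and nitrogen in one starting structure and on a carbonyl carbon in the other. Two molecules become one on the one side, and one molecule becomes two on the other. Counting what enters each drawing and which atoms take part, the first reaction starts from two molecules, the second reaction from one; in neither is a hydrogen among the atoms whose bonds form or break.

Each drawing runs through one saddle point, the one that holds its ring of four atoms.

All barriers here stand at ωB97M-V/def2-TZVP on geometries from B3LYP-D3(BJ)/def2-SVP in the gas phase; the first reaction's barriers are counted from the separated molecules, the second's from the minimum at the reactant end of the path. A frequency calculation at B3LYP-D3(BJ)/def2-SVP gives the zero-point and thermal terms; the temperature is 298.15 K.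

The first reaction's barrier in kcal/mol: electronic energy 73.2; with zero-point energy 72.7; enthalpy 72.2; free energy (harmonic, 1 atm) 84.9; free energy (low modes after Grimme, 1 M) 83.1.

For the second reaction, in kcal/mol: 77.5 in electronic energy, 74.9 with zero-point energy, 74.7 as an enthalpy, 76.5 as a free energy (harmonic, 1 atm), 75.7 as a free energy (low modes after Grimme, 1 M).

The methyl transfer takes two molecules into one saddle point, and the amide split takes one.

At 298.15 K a move of the standard state from 1 atm to 1 M takes 1.9 kcal/mol (RT ln 24.46) off a free-energy barrier where two molecules become one saddle point, as in the first reaction; where one species goes in, as in the second reaction, it changes nothing. The low modes' treatment after Grimme moves the first reaction's barrier by about +0.2 and the second's by about -0.9 kcal/mol in the last step, apart from the standard state.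

Between the methyl transfer and the amide split, the second reaction's barrier is the higher by 4.3 kcal/mol in electronic energy and the lower by 7.4 kcal/mol in free energy (low modes after Grimme, 1 M): the two have changed places.

The methyl transfer begins with two molecules and closes its ring between them; the amide split begins with one molecule and closes its ring within it.

Step by step, the first reaction's barrier less the second's changes by +2.1 with zero-point energy, by -0.3 on the way to enthalpy, by +10.9 on the way to free energy and by -1.0 kcal/mol in the last step: together +11.7 kcal/mol, from -4.3 kcal/mol in electronic energy to +7.4 kcal/mol in free energy (low modes after Grimme, 1 M); a plus raises the first reaction's barrier against the second's.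

The largest of the four parts is that of the step to free energy; what the step to free energy gives, the last step takes back in part.

Seen from the methyl transfer on one side and the amide split on the other, from enthalpy to free energy (harmonic, 1 atm) the first reaction's barrier shifts by +12.7 and the second reaction's by +1.8 kcal/mol; 10.9 kcal/mol lies between the two steps, and the higher one is the first reaction's.

At the saddle point of the methyl transfer, methoxyamine and the imine of acetone are one structure.

Of the first reaction's step of +12.7 kcal/mol from enthalpy to free energy (harmonic, 1 atm), translation gives +10.6, rotation +5.5, the vibrations -3.4 kcal/mol.

The amide at its saddle point is still one structure.

The second reaction's step from enthalpy to free energy (harmonic, 1 atm), +1.8 kcal/mol, by its parts: 0.0 from translation, 0.0 from rotation, +1.8 kcal/mol from vibrations.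

Placing the joined pair beside the single amide, of the two steps from enthalpy to free energy, the motion of whole molecules (translation and rotation) gives +16.1 in the first reaction and 0.0 kcal/mol in the second reaction: in the first reaction the vibrations give back a part of what the lost motion costs.

For the methyl transfer and the amide split, as in 100 of 100 pairs of this kind, the reaction from two molecules has the higher step from enthalpy to free energy.

Where two molecules must meet, the saddle point has less freedom of motion than the separate molecules; the entropy lost, times the temperature, adds to the free-energy barrier.

Returning to the methyl transfer and the amide split, the largest single step in size is the step from enthalpy to free energy (harmonic, 1 atm) in the first reaction, +12.7 kcal/mol, and the step from electronic energy to electronic energy with zero-point energy in the second, -2.6 kcal/mol.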